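`C/[N:2]=[O+:7]\[CH-:9]O.C[CH3:4]`

Notes to self on the ethane insertion step. The ring in which the bonds change has five atoms: H4, N2, O7, C9 and C4. Walking round it: H4 starts on C4, C4 faces C9, C9 is bonded to O7, O7 is bonded to N2, and N2 faces H4. That closes the loop.

The two reactants are `C/[N:2]=[O+:7]\[CH-:9]O` and `C[CH3:4]`. In the three-atom partner, N2 carries a methyl group and is drawn doubly bonded to O7, which bears the formal positive charge. C9 bears the formal negative charge and a hydroxyl group. The other reactant is plain ethane, and it offers one methyl carbon, C4, with its hydrogen H4. The product is `C[NH:2][O:7][CH:9](O)[CH2:4]C`.

Reading the two sides against each other gives the bookkeeping. C9-C4 forms. N2-H4 forms. C4-H4 breaks. So the ethyl group ends up on C9 and the hydrogen ends up on N2, with O7 sitting between them as a bridge in the product chain.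

Questions I want answered as I go along the path. Where do the atoms stand at the reactant end of the stretch? How high is the barrier, and where on the path does the transition state lie? Does the hydrogen leave C4 and arrive at N2 in one motion, or in two separate events? And what is left to do at the product end?

Conventions, so I do not mix things up when I come back to this: by bond order is meant the Wiberg bond order in the IAO basis, by charge the IAO charge. For the energies, barriers are counted from the complex of the two partners; unless something else is named they are given in electronic energy, in the gas phase, at B3LYP-D3(BJ)/def2-SVP.

Start at the reactant end and look at three things: the gap between the two carbons, the gap between nitrogen and hydrogen, and the bond that still holds the hydrogen. The calculation gives this as the situation: 1% into the stretch of the path in which the bonds change, the electronic energy at B3LYP-D3(BJ)/def2-SVP in the gas phase stands at 10.5 kcal/mol above the complex of the two partners; C9-C4 is 2.75 Å long (bond order 0.03), N2-H4 is 1.96 Å long (0.07), C4-H4 is 1.11 Å long (0.89).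

Next, the top of the profile. The calculation gives a 25.2 kcal/mol barrier in electronic energy above the complex of the two partners at B3LYP-D3(BJ)/def2-SVP in the gas phase. A single-point check on the same geometry gives a 24.7 kcal/mol barrier in electronic energy above the complex of the two partners at ωB97M-V/def2-TZVP//B3LYP-D3(BJ)/def2-SVP in the gas phase. As for its place, the transition state comes at 43% of the stretch of the path in which the bonds change.

Now the hydrogen itself. It sits between C4 and N2, and the thing to check is whether letting go and taking hold are one event. By the calculation, along the path C4-H4 and N2-H4 change together.

Finally the product end. Look again at the same three distances, and especially at how close the two carbons have come by the time the hydrogen has settled on nitrogen. The calculation places the system as follows: 97% into the stretch of the path in which the bonds change, the electronic energy at B3LYP-D3(BJ)/def2-SVP in the gas phase stands at -21.5 kcal/mol above the complex of the two partners; C9-C4 is 1.87 Å long (bond order 0.86), N2-H4 is 1.02 Å long (0.89), C4-H4 is 2.10 Å long (0.02).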